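Take the ring of atoms in which the bonds change, and take it from the drawn reaction, `F/[CH:9]=[CH:5]/[CH:1]=[CH2:2].O=C1C[C:6](=[CH2:4])C(=O)O1>>O=C1C[C@@:6]2(C(=O)O1)[CH2:2][CH:1]=[CH:5][C@@H:9](F)[CH2:4]2`: at the saddle point it holds six atoms, C2, C1, C5, C9, C4 and C6. The shape of that transition state is exo.

What does the drawing settle by itself? On the left stand a chain of four carbons, C2, C1, C5 and C9, with fluorine on C9, and a five-membered ring with two carbonyl groups, in which C6 carries the methylene end C4 by a double bond. Two bonds form, C2-C6 and C9-C4. C2-C1 drops to a single bond, C5-C9 drops to a single bond, C6-C4 drops to a single bond, and C1-C5 rises to a double bond. On the right, C6 belongs to two rings, the five-membered one and a new six-membered one that bears the fluorine on C9.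

As drawn, from left to right, this step is a Diels-Alder reaction.

The structures stop there, and what they leave open has to be stated with care. The saddle point and the minima on both sides were optimised at B3LYP-D3(BJ)/def2-SVP, and each further level here is a single point on those geometries. How high is the barrier? What does the reaction energy come to? How far do these numbers differ from one level to another?

Before any energy, the terms must be clear: the level is B3LYP-D3(BJ)/def2-SVP in the gas phase and the energies are given in electronic energy, unless something else is named; a barrier is counted from the separated molecules.

At the geometry's own level, the calculation finds a barrier in electronic energy above the separated molecules at B3LYP-D3(BJ)/def2-SVP in the gas phase that comes to 10.1 kcal/mol. The whole step carries a reaction energy in electronic energy between the separate, relaxed molecules of the two sides at B3LYP-D3(BJ)/def2-SVP in the gas phase that comes to -47.2 kcal/mol.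

What happens if only the basis set is exchanged? The next level is B3LYP-D3(BJ)/def2-TZVP, and there the barrier is a barrier in electronic energy above the separated molecules at B3LYP-D3(BJ)/def2-TZVP//B3LYP-D3(BJ)/def2-SVP in the gas phase that comes to 13.9 kcal/mol. Beside it stands a reaction energy in electronic energy between the separate, relaxed molecules of the two sides at B3LYP-D3(BJ)/def2-TZVP//B3LYP-D3(BJ)/def2-SVP in the gas phase that comes to -39.8 kcal/mol. How large is the shift in the barrier? In electronic energy in the gas phase, the change from B3LYP-D3(BJ)/def2-SVP to B3LYP-D3(BJ)/def2-TZVP//B3LYP-D3(BJ)/def2-SVP raises the barrier, counted from the separated molecules, by 3.8 kcal/mol.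

A sceptic also asks about a different functional, and this brings two further levels, one basis set after the other. With ωB97X-D/6-311+G(d,p), the computed barrier is a barrier in electronic energy above the separated molecules at ωB97X-D/6-311+G(d,p)//B3LYP-D3(BJ)/def2-SVP in the gas phase that comes to 16.1 kcal/mol. The step itself comes with a reaction energy in electronic energy between the separate, relaxed molecules of the two sides at ωB97X-D/6-311+G(d,p)//B3LYP-D3(BJ)/def2-SVP in the gas phase that comes to -50.6 kcal/mol. What is the shift at this level? In electronic energy in the gas phase, the change from B3LYP-D3(BJ)/def2-SVP to ωB97X-D/6-311+G(d,p)//B3LYP-D3(BJ)/def2-SVP raises the barrier, counted from the separated molecules, by 6.0 kcal/mol.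

One level remains to be checked, ωB97X-D/def2-TZVP. For the barrier it has a barrier in electronic energy above the separated molecules at ωB97X-D/def2-TZVP//B3LYP-D3(BJ)/def2-SVP in the gas phase that comes to 17.8 kcal/mol. For the step it has a reaction energy in electronic energy between the separate, relaxed molecules of the two sides at ωB97X-D/def2-TZVP//B3LYP-D3(BJ)/def2-SVP in the gas phase that comes to -47.5 kcal/mol. And the shift for this last level? In electronic energy in the gas phase, the change from B3LYP-D3(BJ)/def2-SVP to ωB97X-D/def2-TZVP//B3LYP-D3(BJ)/def2-SVP raises the barrier, counted from the separated molecules, by 7.7 kcal/mol.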